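An aldehyde carbon with an aminomethyl group beside it and a carbon bearing three methyl groups and an amino group are the reacting centres in `NC[CH:6]=[O:5].C[C:7](C)([NH2:2])[CH3:1]>>C[C:7](C)=[NH:2].NC[CH:6]([OH:5])[CH3:1]`. The steps of one class all share one pattern of changing bonds between the same elements; in this step a carbon-carbon bond forms, a hydrogen-oxygen bond forms, a carbon-carbon bond breaks, a hydrogen-nitrogen bond breaks, a carbon-nitrogen single bond becomes a double bond and a carbon-oxygen double bond becomes a single bond; the members are steps that start from two molecules, taken from a public data set and computed anew. For the class it counts which bonds change and which of them share an atom, nothing else in the molecules; no member has more than 10 non-hydrogen atoms. The aldehyde is aminoacetaldehyde: C6 carries one hydrogen and the aminomethyl group and is doubly bonded to O5. The amine is tert-butylamine: C7 carries three methyl groups, one of them C1, and is singly bonded to N2, and N2 bears two hydrogens, one of them H2. The methyl carbon C1 changes partner: C7-C1 breaks and C1-C6 forms. H2 changes partner as well: N2-H2 breaks and H2-O5 forms. C7-N2 rises to a double bond and C6-O5 drops to a single bond. At the saddle point the reacting atoms C1, C6, O5, H2, N2 and C7 form a ring of six atoms. Two new molecules result: an imine with two methyl groups on C7 and one hydrogen on N2, and an amino alcohol in which C6 now bears a methyl group and a hydroxyl group. On geometries from B3LYP-D3(BJ)/def2-SVP throughout: electronic energies in the gas phase, with barriers from the separated molecules. Between B3LYP-D3(BJ)/def2-SVP and ωB97M-V/def2-TZVP this step's barrier moves by +10.7 kcal/mol: from 57.1 kcal/mol to 67.8 kcal/mol. For that change the class's median is +10.1 kcal/mol over 98 steps computed alike; eight of ten lie between +8.2 kcal/mol and +12.1 kcal/mol; this step lies inside that span. What carries over to a next step computed alike is the barrier at B3LYP-D3(BJ)/def2-SVP plus the class's median, with an allowance of 2.0 kcal/mol, as an estimate of the barrier at ωB97M-V/def2-TZVP: in the class itself that held for eight of ten or more of the steps. This step's own barriers, 57.1 kcal/mol at B3LYP-D3(BJ)/def2-SVP and 67.8 kcal/mol at ωB97M-V/def2-TZVP, differ by 10.7 kcal/mol; the class's median added gives a sum of 67.2 kcal/mol, 0.6 kcal/mol away: within the allowance. This step is one of the 98 steps counted.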